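A: Start with the reactant as drawn, `C[C:8]1=[C:4](C2OCCO2)[O:6][C:9](=[O:3])[C:2]1=O`. C8 carries a methyl group and C2 is a ketone carbon. C4 carries a dioxolane ring and the ring oxygen O6, and C9 is bonded to O6 and C2, with O3 as its carbonyl oxygen.

B: And the step as a whole?

A: It is drawn as `C[C:8]1=[C:4](C2OCCO2)[O:6][C:9](=[O:3])[C:2]1=O>>C[C:8]([C:4](C1OCCO1)=[O:6])=[C:2]=O.[C-:9]#[O+:3]`.

A: As drawn, from left to right, this step is a loss of carbon monoxide from a furan-2,3-dione to an alpha-oxoketene.

B: Which bonds change?

A: O6-C9 and C9-C2 break, and C9 leaves with O3 as carbon monoxide. O6-C4 rises to a double bond, C8-C4 drops to a single bond, C2-C8 rises to a double bond, and C9-O3 rises to a triple bond. C2 becomes the ketene carbon.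

B: What would one expect from the structures alone?

A: The forecaster reasoned that this dione would need thermal activation and would still go on ordinary heating. It expected two broken sigma bonds to be set against a strong carbon-oxygen triple bond and a ketene, so that the balance would be slightly uphill in electronic energy.

B: Then give me the numbers, and say how they are counted.

A: Here barriers are counted from the reactant at its lowest located minimum; unless something else is named they are given in electronic energy, in the gas phase, at ωB97M-V/def2-TZVP//B3LYP-D3(BJ)/def2-SVP. The calculation gives a 30.7 kcal/mol barrier in electronic energy above the reactant at its lowest located minimum at ωB97M-V/def2-TZVP//B3LYP-D3(BJ)/def2-SVP in the gas phase. The blind forecast of 33.0 kcal/mol for the barrier in electronic energy above the reactant at its lowest located minimum at ωB97M-V/def2-TZVP//B3LYP-D3(BJ)/def2-SVP in the gas phase was 2.3 kcal/mol too high.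

B: Now add the zero-point energy.

A: That version of the count shows a 28.2 kcal/mol barrier in electronic energy with zero-point energy above the reactant at its lowest located minimum at ωB97M-V/def2-TZVP//B3LYP-D3(BJ)/def2-SVP in the gas phase.

B: What exactly is the enthalpy of activation?

A: It is the heat taken up at constant pressure on the way to the saddle point. For this dione the figure is a 28.7 kcal/mol barrier in enthalpy above the reactant at its lowest located minimum at ωB97M-V/def2-TZVP//B3LYP-D3(BJ)/def2-SVP in the gas phase.

B: And the free energy?

A: The harmonic treatment yields a 27.7 kcal/mol barrier in free energy (harmonic, 1 atm) above the reactant at its lowest located minimum at ωB97M-V/def2-TZVP//B3LYP-D3(BJ)/def2-SVP in the gas phase. Changing the standard state, we have a 27.7 kcal/mol barrier in free energy (harmonic, 1 M) above the reactant at its lowest located minimum at ωB97M-V/def2-TZVP//B3LYP-D3(BJ)/def2-SVP in the gas phase. Treating the low modes after Grimme brings a 27.8 kcal/mol barrier in free energy (low modes after Grimme, 1 atm) above the reactant at its lowest located minimum at ωB97M-V/def2-TZVP//B3LYP-D3(BJ)/def2-SVP in the gas phase. The last entry of this series is a 27.8 kcal/mol barrier in free energy (low modes after Grimme, 1 M) above the reactant at its lowest located minimum at ωB97M-V/def2-TZVP//B3LYP-D3(BJ)/def2-SVP in the gas phase.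

B: What if the count starts at the minimum at the reactant end of the path?

A: From that point the step has a 30.7 kcal/mol barrier in electronic energy above the minimum at the reactant end of the path at ωB97M-V/def2-TZVP//B3LYP-D3(BJ)/def2-SVP in the gas phase.

B: Where does the step lead?

A: The path ends with a reaction energy of 20.5 kcal/mol in electronic energy between the minima at the two ends of the path at B3LYP-D3(BJ)/def2-SVP in the gas phase. The step shows a reaction energy of 14.5 kcal/mol in electronic energy between the minima at the two ends of the path at ωB97M-V/def2-TZVP//B3LYP-D3(BJ)/def2-SVP in the gas phase. The products carry a reaction energy of 12.1 kcal/mol in electronic energy between the separate, relaxed molecules of the two sides at ωB97M-V/def2-TZVP//B3LYP-D3(BJ)/def2-SVP in the gas phase. The blind forecast of 6.0 kcal/mol for the reaction energy in electronic energy between the separate, relaxed molecules of the two sides at ωB97M-V/def2-TZVP//B3LYP-D3(BJ)/def2-SVP in the gas phase was 6.1 kcal/mol too low.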